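Question: trace this reaction along its path, from the reactant end to the product end, and say where the transition state lies and in what sequence the bonds change.

Answer: at the reactant end of the path stand the two molecules of the reaction `CN(C)[c:3]1nc[cH:1][n:2][n:8]1.c1cncc([C:5]#[CH:6])c1>>CN(C)[c:3]1nc[cH:1][c:5](-c2cccnc2)[cH:6]1.[N:2]#[N:8]`. The first is a six-membered ring with three nitrogen atoms and a dimethylamino group on one of its carbons. The second is a terminal alkyne that carries a pyridine ring. In the first molecule, C3 bears the dimethylamino group and is bonded to N8, N8 is bonded to N2, and N2 is bonded to C1. In the alkyne, C5 bears the pyridine ring and C6 bears hydrogen. C3-C6 and C1-C5 are the two bonds that form, and C3-N8 and N2-C1 are the two that break. N8 and N2 leave as `N#N`, and the new ring of `CN(C)[c:3]1[cH:6][c:5](-c2cccnc2)[cH:1]cn1` holds C3, C6, C5 and C1.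

The step drawn here, read from left to right, is a Diels-Alder reaction of a triazine or pyridazine with an alkyne in which dinitrogen leaves in the same kinetic step. From the saddle point the path followed at this level leads down to the aromatic ring and dinitrogen and passes the bicyclic adduct's geometry without stopping at a minimum.

For the energies, unless something else is named, barriers are counted from the complex of the two partners and given in electronic energy, in the gas phase, at B3LYP-D3(BJ)/def2-SVP. For the changing bonds, bond orders are Wiberg bond orders in the IAO basis.

Where does the transition state lie? The transition state lies at 17% of the stretch of the path in which the bonds change. How high does it stand? The calculation finds a barrier of 34.8 kcal/mol in electronic energy above the complex of the two partners at B3LYP-D3(BJ)/def2-SVP in the gas phase. Next to that value stands a barrier of 34.6 kcal/mol in electronic energy above the complex of the two partners at ωB97M-V/def2-TZVP//B3LYP-D3(BJ)/def2-SVP in the gas phase. How far have the changing bonds come there? Early or late is judged here by the bond orders: on average the four forming and breaking bonds have come 22% of their way at the transition state (early under 40%, late over 60%), which makes it early; the place on the way, in per cent of the stretch, is a second measure. How do the two forming bonds compare at that point? At the transition state, C1-C5 and C3-C6 are about equally far along. And the two breaking bonds? At the transition state, N2-C1 and C3-N8 are about equally far along.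

C3 stands in C3-C6 and C3-N8, and C1 stands in C1-C5 and N2-C1. At these two atoms, at 25% of the stretch of the path in which the bonds change, the electronic energy at B3LYP-D3(BJ)/def2-SVP in the gas phase is 30.1 kcal/mol above the complex of the two partners, with C3-C6 at 2.00 Å (bond order 0.55), C1-C5 at 1.89 Å (0.63), C3-N8 at 1.44 Å (1.04), N2-C1 at 1.43 Å (1.09).

Do the bonds change together or one after the other? Along the path C3-N8 lags behind C3-C6, and along the path C1-C5 changes before N2-C1. What of the two breaking bonds? Along the path N2-C1 and C3-N8 change together. What does that look like at C3? C3-C6 has made half of its change by 29% of the stretch of the path in which the bonds change, and C3-N8 has made half of its change by 72% of that stretch. The path runs in two stages through a single transition state, with no minimum between them.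

N8 and N2 are the atoms that leave the ring. For C3-N8 and N2-C1, at 98% of the stretch of the path in which the bonds change, the electronic energy at B3LYP-D3(BJ)/def2-SVP in the gas phase is 34.9 kcal/mol below the complex of the two partners, with C3-C6 at 1.43 Å (bond order 1.26), C1-C5 at 1.42 Å (1.30), C3-N8 at 2.18 Å (0.13), N2-C1 at 2.19 Å (0.14).

The point at 98% of that stretch is not the path's end: its energy stands 51.5 kcal/mol above the minimum at the product end of the path. The calculation gives a -86.4 kcal/mol reaction energy in electronic energy between the minima at the two ends of the path at B3LYP-D3(BJ)/def2-SVP in the gas phase.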